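In `C/[CH:7]=[N+:1](/C)[O-:2].CCC[C:3]#[N:9]>>CCC[C:3]1=[N:9][C@@H:7](C)[N:1](C)[O:2]1` the bonds to be made are C7-N9 and O2-C3, and no bond is broken outright. As drawn, from left to right, this step is a 1,3-dipolar cycloaddition of a nitrone to a nitrile.

What are the two molecules? The nitrone has its carbon C7 drawn double-bonded to N1, and C7 bears one hydrogen and a methyl group. N1 carries a second methyl group and a formal positive charge. It is also joined to O2, which carries a formal negative charge and has no other neighbour. The nitrile is butanenitrile: a propyl chain stands on C3, C3 is drawn triple-bonded to N9, and N9 bears nothing further.

Which atom meets which? The two ends of the chain C7, N1, O2 are the atoms that take up new partners. At the carbon end, C7-N9 forms, joining C7 to the nitrogen of the nitrile. At the oxygen end, O2-C3 forms, joining O2 to the carbon of the nitrile.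

What becomes of the multiple bonds? C7-N1 drops to a single bond, and N9-C3 drops to a double bond. N1-O2 is drawn as a single bond on both sides of the reaction.

What is new in the product? It holds a ring of five atoms, closed by the two new bonds, and the drawing shows no formal charge on N1 or O2. C7 now bears four different substituents and is a stereocentre, drawn with one configuration. C3 bears the propyl chain, O2 and the double bond to N9.

Counted from the separated molecules: electronic energies, gas phase, geometries from B3LYP-D3(BJ)/def2-SVP throughout. At B3LYP-D3(BJ)/def2-SVP this step's barrier is 10.0 kcal/mol, at ωB97M-V/def2-TZVP 13.6 kcal/mol: a move by +3.6 kcal/mol. Among the 36 steps of its class computed alike the median move is +3.2 kcal/mol; between +1.3 kcal/mol and +4.0 kcal/mol lie eight of ten: this step lies inside that span. A next step of this class computed alike: its barrier at B3LYP-D3(BJ)/def2-SVP plus the class's median, give or take 1.9 kcal/mol, is what to expect at ωB97M-V/def2-TZVP: it held in eight of ten or more of these steps. For this step too the sum came within the allowance: 13.2 kcal/mol, 0.4 kcal/mol from its barrier at ωB97M-V/def2-TZVP; taken as it is, the barrier at B3LYP-D3(BJ)/def2-SVP misses that at ωB97M-V/def2-TZVP by 3.6 kcal/mol; this step is one of the 36 steps counted.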